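Let us put the step on the board and stand back from it: `C1CC1[B:2](C1CC1)[CH2:4][C:3]#[N:9]>>C1CC1[B:2](C1CC1)[N:9]=[C:3]=[CH2:4]`. The forecaster pictured B2 bridging C4 and N9 over C3 on its way across. The step drawn here, read from left to right, is a 1,3 shift of boron from carbon to nitrogen in alpha-boryl nitriles.

We read the drawing slowly before we go on. On the left, B2 carries two cyclopropyl rings and is joined to C4, a methylene carbon. C4 is joined to C3, and C3 is tied to N9 by a triple bond. On the right, the same B2 with its two rings is joined to N9, and C3 stands between two double bonds, one to C4 and one to N9. So B2-N9 forms and B2-C4 breaks, and as drawn C4-C3 gains double-bond character while the triple bond C3-N9 gives way to a double bond. Boron has three neighbours on both sides of the arrow.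

Now we follow the forecaster from these structures. The forecaster reasoned that an electrophilic boron with an empty p orbital should lean toward N9. It reasoned that negative charge developing at C4 should flow through the cyano group to N9 as B2-C4 stretches. The forecaster argued that the two cyclopropyl groups should temper the Lewis acidity of B2 and should push the barrier up. The forecaster concluded that the barrier would come from a tight bridged geometry in which neither bond would be complete. Both bonds were expected to be partly made at the saddle point, and the forecaster judged that B2-C4 would be stretched and B2-N9 would still be longer than in the product. The forecaster concluded that the transition state would sit near the middle of the path. The forecaster guessed a figure for the barrier and for each of those two lengths.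

We turn to the calculation and take the bond that breaks at C4. The optimised structures show a B2-C4 distance of 1.61 Å at the reactant end of the path and a B2-C4 distance of 2.05 Å at the transition state. The forecast of 1.85 Å for B2-C4 turned out 0.20 Å too short.

Across the chain, the bond that forms at nitrogen is next. The calculation has a B2-N9 distance of 1.41 Å at the product end of the path and a B2-N9 distance of 1.72 Å at the transition state. The forecast of 1.72 Å for B2-N9 turned out exactly right, which counts as a hit.

We turn to bond orders now, and the charges are IAO charges and the bond orders are of Wiberg's kind, in the IAO basis, at B3LYP-D3(BJ)/def2-SVP. The two bonds that carry the shift show B2-C4 with a bond order of 0.44 at the transition state and B2-N9 with a bond order of 0.58. The chain between them has C4-C3 with a bond order of 1.38 and C3-N9 with a bond order of 2.21. B2-C4 has covered 59% of the way to its product bond order, and B2-N9 has covered 46% of the way to its product bond order. On average the two forming and breaking bonds stand at 53% of their change in bond order, alongside a synchronicity of 0.88 at the transition state. The blind forecast that the transition state would be central holds: this is a central transition state.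

That leaves the energies. The level is ωB97M-V/def2-TZVP//B3LYP-D3(BJ)/def2-SVP in the gas phase, the energies are given in electronic energy and a barrier is counted from the minimum at the reactant end of the path, unless something else is named. The step as drawn carries a reaction energy of 2.3 kcal/mol at ωB97M-V/def2-TZVP//B3LYP-D3(BJ)/def2-SVP in the gas phase, in electronic energy, between the minima at the two ends of the path. What does the crossing cost? The calculation gives a 31.1 kcal/mol barrier at ωB97M-V/def2-TZVP//B3LYP-D3(BJ)/def2-SVP in the gas phase, in electronic energy, above the minimum at the reactant end of the path. The blind forecast of 25.0 kcal/mol for the barrier in electronic energy above the minimum at the reactant end of the path at ωB97M-V/def2-TZVP//B3LYP-D3(BJ)/def2-SVP in the gas phase turned out 6.1 kcal/mol too low.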